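The bonds that have to change come straight off the drawing: `C/[N+:1]([O-:4])=[CH:5]/c1cccc(C#N)c1.C[C:7]1=[CH:8]C1>>C[N:1]1[O:4][C@:7]2(C)C[C@@H:8]2[C@@H:5]1c1cccc(C#N)c1`. C5-C8 forms and O4-C7 forms. C5-N1 drops to a single bond. C8-C7 drops to a single bond. As drawn, from left to right, this step is a 1,3-dipolar cycloaddition of a nitrone to an alkene. The group on the reacting carbon of the ring sits under the dipole's middle atom, and the ring that holds the reacting double bond points away from that atom.

Now read the partners as a synthetic chemist would. The nitrone carries a methyl group on its nitrogen and, on its carbon, a benzene ring bearing a cyano group. It has a formal plus on N1 and a formal minus on O4, and the product has neither charge. The alkene is a three-membered ring with a methyl group on one carbon of its double bond and a hydrogen on the other. O4 bonds to C7, the ring carbon with the methyl group, and C5 bonds to C8, the ring carbon with the hydrogen. The product has a five-membered ring sharing an edge with the three-membered ring.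

What does it cost to reach the saddle point? From which starting point is that cost counted? And how much of the number hangs on the method used?

Energies need one convention to begin with: unless the sentence names something else, read every energy as electronic energy at ωB97M-V/def2-TZVP on geometries from B3LYP-D3(BJ)/def2-SVP in the gas phase and every barrier as measured from the separated molecules. On that footing the step carries a 9.3 kcal/mol barrier above the separated molecules, in electronic energy at ωB97M-V/def2-TZVP//B3LYP-D3(BJ)/def2-SVP in the gas phase. That count starts with the two molecules apart. The path also has a minimum at its reactant end, the complex of the two partners, and the count can start there. From that complex the same saddle point carries a 14.7 kcal/mol barrier above the complex of the two partners, in electronic energy at ωB97M-V/def2-TZVP//B3LYP-D3(BJ)/def2-SVP in the gas phase. How far apart do the two starting points lie at the level of the geometries? Counted from the complex of the two partners the barrier in electronic energy at B3LYP-D3(BJ)/def2-SVP in the gas phase is 7.1 kcal/mol higher than counted from the separated molecules. The depth of the complex is no sharp number here: in a double-zeta basis close partners borrow each other's basis functions, and that lowers both the complex and the transition state by a few kcal/mol against the separated molecules.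

Now the method. The atoms stay where the geometry search left them, and only the energy calculation changes. Level after level on the same structures (the saddle point and the minima on both sides, from B3LYP-D3(BJ)/def2-SVP), the barrier in electronic energy above the separated molecules in the gas phase reads 4.6 kcal/mol at B3LYP-D3(BJ)/def2-SVP, 14.6 kcal/mol at B3LYP/6-31G(d), 4.7 kcal/mol at B3LYP-D3(BJ)/6-31G(d), 11.2 kcal/mol at M06-2X/def2-TZVP and 9.3 kcal/mol at ωB97M-V/def2-TZVP. Each reading can be set against the value from the method that produced the geometries. Taking the methods one at a time, from B3LYP-D3(BJ)/def2-SVP to B3LYP/6-31G(d)//B3LYP-D3(BJ)/def2-SVP the barrier, counted from the separated molecules, rises by 10.0 kcal/mol; both barriers are in electronic energy in the gas phase. Next in line, from B3LYP-D3(BJ)/def2-SVP to B3LYP-D3(BJ)/6-31G(d)//B3LYP-D3(BJ)/def2-SVP the barrier, counted from the separated molecules, moves by 0.1 kcal/mol: the two values count as about the same; both barriers are in electronic energy in the gas phase. Last of the three, from B3LYP-D3(BJ)/def2-SVP to M06-2X/def2-TZVP//B3LYP-D3(BJ)/def2-SVP the barrier, counted from the separated molecules, rises by 6.6 kcal/mol; both barriers are in electronic energy in the gas phase.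

Where does the step lead once both new bonds are in place? The step has a reaction energy of -39.7 kcal/mol between the minima at the two ends of the path, in electronic energy at B3LYP-D3(BJ)/def2-SVP in the gas phase. It also has a reaction energy of -48.4 kcal/mol between the minima at the two ends of the path, in electronic energy at ωB97M-V/def2-TZVP//B3LYP-D3(BJ)/def2-SVP in the gas phase.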